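Both molecules in `CC(=O)[CH:7]=[N+:9]=[N-:2].CC(=O)[C:5](C)=[CH2:8]>>CC(=O)[C@@H:7]1[N:9]=[N:2][CH2:8][C@@:5]1(C)C(C)=O` carry an acetyl group directly on a reacting carbon. The step drawn here, read from left to right, is a 1,3-dipolar cycloaddition of a diazo compound to an alkene.

In the diazo compound `CC(=O)[CH:7]=[N+:9]=[N-:2]`, C7 bears that acetyl group and one hydrogen, and a double bond joins it to N9. N9 carries the formal positive charge and is joined by a second double bond to the terminal N2, which carries the formal negative charge. In the alkene `CC(=O)[C:5](C)=[CH2:8]`, a double bond joins C5 to C8. C5 bears the acetyl group and a methyl group and has no hydrogen, while C8 is a methylene end with two hydrogens.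

Two bonds form, and each links one molecule to the other: C7-C5 joins the diazo carbon to the substituted alkene carbon, and N2-C8 joins the terminal nitrogen to the methylene end. C7-N9 drops to a single bond, and C5-C8 drops to a single bond. A double bond joins N9 and N2 as drawn on both sides of the arrow, and the formal charges on these two atoms are absent from the product. No bond is drawn as breaking, and every hydrogen stays on its carbon.

New in the product `CC(=O)[C@@H:7]1[N:9]=[N:2][CH2:8][C@@:5]1(C)C(C)=O` is a neutral ring of five atoms that holds both nitrogens. C7 now bears its acetyl group, one hydrogen and the bond to C5. C5 is a ring carbon with acetyl and methyl groups and no hydrogen, and C8 is a ring methylene between C5 and N2. C7 and C5 are drawn as stereocentres.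

Counted from the separated molecules: electronic energies, gas phase, geometries from B3LYP-D3(BJ)/def2-SVP throughout. Between M06-2X/def2-TZVP and ωB97M-V/def2-TZVP this step's barrier moves by -1.9 kcal/mol: from 19.6 kcal/mol to 17.7 kcal/mol. For that change the class's median is -1.5 kcal/mol over 633 steps computed alike; eight of ten lie between -2.0 kcal/mol and -0.9 kcal/mol; this step lies inside that span. Add the class's median to a barrier at M06-2X/def2-TZVP: in eight of ten or more of these steps the sum lay within 0.6 kcal/mol of the barrier at ωB97M-V/def2-TZVP; on a next step of the class allow for as much. For this step the sum is 18.1 kcal/mol and the barrier at ωB97M-V/def2-TZVP 17.7 kcal/mol: 0.4 kcal/mol apart, within the allowance.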